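`CC(C)C[C:8]1=[CH:5][CH2:3][O:9][S@:7](=O)[CH2:1]1>>CC(C)C[C:8]([CH:5]=[CH2:3])=[CH2:1].O=[S:7]=[O:9]`

`O=[S@@:7]1[CH2:1][CH:8]=[CH:5][CH2:3][O:9]1>>O=[S:7]=[O:9].[CH2:1]=[CH:8][CH:5]=[CH2:3]`

One class holds both reactions shown: taken from left to right as drawn, either one is a retro-hetero-Diels-Alder loss of sulfur dioxide from a sultine to a diene.

One group separates the two structures: C8 carries an isobutyl group in the isobutyl member and a hydrogen atom in the hydrogen member. The left-hand side of each reaction holds one molecule, a six-membered ring of C1, C8, C5, C3, O9 and S7, with S7 also bearing an oxygen outside the ring. The right-hand side holds two molecules: sulfur dioxide, made up of S7, O9 and that second oxygen, and an open-chain diene whose carbon chain runs C1, C8, C5, C3. C1-S7 breaks and C3-O9 breaks, which opens the ring at two places. C1-C8 rises to a double bond, C5-C3 rises to a double bond and O9-S7 rises to a double bond, while C8-C5 drops to a single bond. The changed group sits on C8 on both sides, in the ring and then on an inner carbon of the diene. C8 is itself an atom whose bonds change, and it stands next to C1, the carbon that parts from S7. The other broken bond, C3-O9, lies further off, with C5 between C8 and C3.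

What is compared throughout is the electronic reaction energy at B3LYP-D3(BJ)/def2-SVP; a difference of 1.0 kcal/mol or less is too close to call; above that, the lower reaction energy is the more negative or less positive one; one definition serves both members: right-hand side less left-hand side, taken between the separate, relaxed molecules of the two sides; the same structures, those optimised in the gas phase, are used in both media.

The isobutyl member has a reaction energy of 18.1 kcal/mol in the gas phase, the hydrogen member one of 14.4 kcal/mol; the two differ by 3.7 kcal/mol, with the hydrogen member the lower.

In a conductor-like polarizable continuum model of toluene the reaction energy of the isobutyl member is 18.4 kcal/mol and that of the hydrogen member 14.9 kcal/mol, so that the hydrogen member lies 3.5 kcal/mol lower.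

Subtracting the isobutyl member's reaction energy from the hydrogen member's gives the energy of a formal exchange: the hydrogen member's reaction forwards, the isobutyl member's backwards.

The step from the gas phase to the conductor-like model of toluene changes the reaction energy of the isobutyl member by +0.3 kcal/mol and that of the hydrogen member by +0.5 kcal/mol; the difference reads -3.7 kcal/mol in the gas phase and -3.5 kcal/mol in the conductor-like model of toluene and so changes by 0.2 kcal/mol.

Within the class (240 counted pairs from 221 reactions), this change of medium shifts a reaction energy by 0.3 kcal/mol and the difference within a pair by 0.2 kcal/mol, median sizes; in eight pairs out of ten the difference changes by at most 0.4 kcal/mol; for the 132 pairs that can be ranked in the gas phase, the ranking in the conductor-like model of toluene is the same in 125, reversed in none and too close to call in 7; this pair was itself counted.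

Looking ahead to the next pair of this class, the difference in the gas phase is kept as the estimate in the conductor-like model of toluene, with 0.4 kcal/mol either way covering eight cases out of ten; in 125 of the 132 ranked pairs the lower member stays the same; one reaction energy alone shifts by 0.3 kcal/mol in the median, more than the 0.2 kcal/mol of a difference but short of double; agreement between the two settings is counted; the accuracy of the continuum model is a separate matter.

Carried over unchanged, this pair's difference would be off by 0.2 kcal/mol, within the 0.4 kcal/mol allowed; the hydrogen member stays the lower member, in the gas phase and in the conductor-like model of toluene.

How often such an estimate holds was counted on some computed cases of the class; for further cases it may hold less often.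

A basis as small as def2-SVP describes oxidised sulfur poorly. The gas-phase reaction energies are better taken from ωB97M-V/def2-TZVP, which on the same geometries gives +10.9 kcal/mol for the isobutyl member and +8.8 kcal/mol for the hydrogen member.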